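How does the alkyne `C#CCC(C)(C)C` take up `CSO`, and where on the way is the transition state?

Let us stand at the reactant end, where every bond is still as drawn: `CC(C)(C)C[C:4]#[CH:1].C[S:6][OH:3]>>CC(C)(C)C[C:4](=[CH2:1])[S@:6](C)=[O:3]`. As drawn, from left to right, this step is a syn addition of a sulfenic acid to an alkyne over five centres, giving the vinyl sulfoxide.

Take the left side atom by atom. C1 and C4 share the triple bond, C1 carries one hydrogen, and C4 carries the methylene group that leads on to the tert-butyl group. In the second molecule, S6 carries a methyl group and O3, and O3 carries H3. Now the right side. C4 carries S6 and that same methylene group, C1 carries two hydrogens, one of which is the former H3, and S6 carries the methyl group and is drawn with a double bond to O3. So C1-H3 forms, C4-S6 forms and O3-H3 breaks: two bonds form, one breaks. C1-C4 is drawn triple on the left and double on the right.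

For the energies that come, unless the sentence names something else, read every energy as electronic energy at B3LYP-D3(BJ)/def2-SVP in the gas phase and every barrier as measured from the complex of the two partners. For the bonds, bond orders are Wiberg bond orders in the IAO basis.

Take H3, bonded to O3 in the drawing on the left, and S6 as the atoms to watch: at 25% of the stretch of the path in which the bonds change, the electronic energy at B3LYP-D3(BJ)/def2-SVP in the gas phase is 11.7 kcal/mol above the complex of the two partners, with C1-H3 at 1.76 Å (bond order 0.11), C4-S6 at 2.62 Å (0.13), O3-H3 at 1.00 Å (0.75).

Where does the transition state lie? 52% of the stretch of the path in which the bonds change lies before the transition state. Judged by how far the bond changes have come at the transition state, 42% on average (under 40% early, over 60% late), the transition state is central; the per cent of the stretch says where it lies on the way, which is another measure. The climb to that saddle point comes out as a barrier of 17.5 kcal/mol above the complex of the two partners, in electronic energy at B3LYP-D3(BJ)/def2-SVP in the gas phase. Beside it stands a barrier of 20.8 kcal/mol above the complex of the two partners, in electronic energy at ωB97M-V/def2-TZVP//B3LYP-D3(BJ)/def2-SVP in the gas phase.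

Do O3-H3 and C1-H3 change one after the other, or together? Along the path O3-H3 and C1-H3 change together. And at the saddle point, has one of these two bonds come further than the other? At the transition state, O3-H3 and C1-H3 are about equally far along. At what point of the path is C4-S6 mid-way through its change? C4-S6 reaches half of its change at 54% of the stretch of the path in which the bonds change. The path runs in one stage.

Now return to H3 and S6, the two atoms we have been watching, on the descent from the saddle point: at 100% of the stretch of the path in which the bonds change, the electronic energy at B3LYP-D3(BJ)/def2-SVP in the gas phase is 7.8 kcal/mol below the complex of the two partners, with C1-H3 at 1.10 Å (bond order 0.89), C4-S6 at 1.99 Å (0.76), O3-H3 at 2.00 Å (0.05). From the point at 100% of that stretch the energy has 7.9 kcal/mol yet to fall to the minimum at the product end of the path. Overall the step has a reaction energy of -15.7 kcal/mol between the minima at the two ends of the path, in electronic energy at B3LYP-D3(BJ)/def2-SVP in the gas phase.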